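How high is the barrier in this step? Turn to the drawing: `O=[N+]([O-])c1ccccc1-c1sc2ccccc2c1[CH:7]=[O:6].[FeH2:8]<-1<-2(<-[NH:1](CC[P:4]2(C)C)CC[P:9]1(C)C)<-[C-]#[O+]>>[FeH+:8]<-1<-2(<-[P:4](C)(C)CC[NH:1]1CC[P:9]2(C)C)<-[C-]#[O+].O=[N+]([O-])c1ccccc1-c1sc2ccccc2c1[CH2:7][O-:6]`. The aldehyde carbon C7 is bonded to a benzothiophene, which also bears a nitrophenyl group. OrbMol v2 (a neural network potential) produced the energies and coordinates. Iron Fe8 holds the hydrides H8a and H8b, and N1 carries H1. The ligands on Fe8 at the start include carbon monoxide and an amine pincer with two dimethylphosphino arms. The drawing shows a hydride transfer from iron to a carbonyl carbon, which gives an ion pair. As drawn, C7-H8a forms, and Fe8-H8a breaks. The two molecules lie together as one complex at the start. The complex was taken as a singlet throughout.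

The forecaster saw the drawing, the kind of step, the method and a note on the starting form, but no number. The forecaster judged the iron electron-rich, with H8a weakly held and strongly hydridic against the hydride H8b across the metal, the phosphine arms adding donation and the carbon monoxide only partly offsetting it. It took the aldehyde as a good acceptor, its nitroaryl group withdrawing electrons, though twisting limited that help and the ortho aryl crowded C7 a little. It counted the hydrogen bond from H1 to O6 as the key stabilisation in the gas phase, with H1 staying on N1 and no ligand needing to leave first. It reasoned that the start was probably a loose complex already held by that hydrogen bond, and that the barrier was low. It set the electrostatic attraction within the pair and the new carbon-hydrogen bond against the cost of separating charge, and placed the step near neutral, slightly uphill. From the low barrier and the near-neutral step, it judged the saddle point fairly early, with C7-H8a still long and Fe8-H8a only a little stretched.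

Now the calculation. OrbMol v2 aims to copy ωB97M-V/def2-TZVPD, and a small network taught at that level on similar steps corrected the electronic energies. The electronic energies contain no zero-point energy, and a hydrogen moves in this step. Gas-phase electronic energy is meant, measured from the first minimum. Here is the answer to your question: the step crosses a 2.9 kcal/mol barrier. Only one starting conformer and arrangement of the partners was followed. On the barrier the forecaster gave 7.0 kcal/mol, which is 4.1 kcal/mol too high. The step ends 2.4 kcal/mol below its start. On end minus start the forecaster said 1.0 kcal/mol, which is 3.4 kcal/mol too high. One barrier of the step, forward or back, is near the method's error.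

Now the geometry. C7-H8a is 1.65 Å at the saddle. The forecast of 1.70 Å for C7-H8a in the transition state came out 0.05 Å too long. Fe8-H8a is 1.63 Å at the transition state. The guess for Fe8-H8a at the transition state, 1.64 Å, came out 0.01 Å too long. O6···H1 reads 1.93 Å at the saddle. O6-C7 is 1.25 Å at the saddle, and N1-H1 is 1.03 Å in the transition structure. Fe8-N1 is 2.07 Å in the transition state, and at the transition state Fe8-H8b measures 1.55 Å. Fe8-P4 is 2.18 Å in the transition state, and Fe8-P9 reads 2.18 Å in the transition structure. Bond lengths at the start and the end are left out, as too few were checked. The step ends at an ion pair, in which O6 is held by H1 on N1. It is not drawn, but at the end H8a is still held by Fe8 as well. Just this one step of the cycle was calculated.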